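What a forecaster could see was the drawn reaction, the bonds that change, the level and the medium; it could see no number of the calculation. The reaction as drawn is `Clc1ccccc1[C:8]#[N+:7][O-:1].CO[C:5]#[C:4]C>>CO[c:5]1[o:1][n:7][c:8](-c2ccccc2Cl)[c:4]1C`. As drawn, from left to right, this step is a 1,3-dipolar cycloaddition of a nitrile oxide to an alkyne. Partner A is `[O-:1][N+:7]#[C:8]c1ccccc1Cl`, which bears O1, N7 and C8, and partner B is `C[C:4]#[C:5]OC`, which bears C4 and C5. In partner A, C8 carries an ortho-chlorophenyl ring and is triply bonded to N7, which carries a formal positive charge, and N7 is bonded to O1, which carries a formal negative charge. In partner B, the methoxy group stands on C5 and the methyl group stands on C4. Two bonds form, C8-C4 and O1-C5, and the atoms O1, N7, C8, C4 and C5 end up in a ring of five atoms in the product.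

The forecaster reasoned that the methoxy group would push electron density onto C4. It reasoned that C4 would then meet the electrophilic carbon C8, while it expected the more positive C5 to meet O1. The forecaster argued that the dominant orbital interaction would run between C4 and C8. It expected the C8-C4 distance to be the shorter of the two at the saddle point, and it expected O1-C5 to stay noticeably longer. The forecaster thought that a stiff triple bond would make an alkyne somewhat less reactive than an alkene. It expected the electron-rich alkyne to reduce the orbital gap to the dipole, and it judged that this would keep the barrier down. The ring closure should release a large amount of energy, so the transition state should come early, with both forming bonds still long.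

Turning to the computed path, the path has a single stage, and the transition state on it has a single imaginary frequency of 420i cm-1. The optimised geometry has C8-C4 measuring 2.23 Å at the transition state. The forecast of 2.20 Å for C8-C4 is 0.03 Å shorter than the calculated value and counts as a hit. The other forming bond appears as O1-C5 measuring 2.49 Å. The forecast of 2.55 Å for O1-C5 is 0.06 Å longer than the calculated value and counts as a hit. The product structure has C8-C4 measuring 1.43 Å at the product end of the path and O1-C5 measuring 1.34 Å. In the motion across the saddle point, C8-C4 makes up 71% of the stretching of the two forming bonds in the imaginary mode, and O1-C5 makes up 29% of the stretching of the two forming bonds in the imaginary mode.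

How far the bonds have come is a question of electron distribution: charges are IAO charges and bond orders are Wiberg bond orders in the IAO basis, at B3LYP-D3(BJ)/def2-SVP. The forming bonds show a C8-C4 bond order of 0.26 at the transition state and an O1-C5 bond order of 0.15. Within the partners, the same structure has an N7-O1 bond order of 1.39, a C8-N7 bond order of 2.09 and a C4-C5 bond order of 2.42. C8-C4 has covered 21% of the way to its product bond order, and O1-C5 has covered 13% of the way to its product bond order. On average the two forming bonds stand at 17% of their change in bond order. Along the path O1-C5 lags behind C8-C4. The blind forecast that the transition state would be early holds: this is an early transition state.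

Energies come next. Unless something else is named, an energy here is an electronic energy with zero-point energy at ωB97M-V/def2-TZVP on geometries from B3LYP-D3(BJ)/def2-SVP in the gas phase and a barrier is counted from the separated molecules. The step as a whole carries a -88.6 kcal/mol reaction energy at ωB97M-V/def2-TZVP//B3LYP-D3(BJ)/def2-SVP in the gas phase, in electronic energy with zero-point energy, between the separate, relaxed molecules of the two sides. Between the frontier orbitals of the two partners, the gap from the HOMO of partner B to the LUMO of partner A at B3LYP-D3(BJ)/def2-SVP, 4.4 eV, is smaller than the gap from the HOMO of partner A to the LUMO of partner B at B3LYP-D3(BJ)/def2-SVP, 8.1 eV. Partner B has given up 0.08 e of charge at the transition state, and partner A has taken up 0.08 e of charge at the transition state. Reaching the transition state has a cost in each partner: the electronic distortion energy of partner A at B3LYP-D3(BJ)/def2-SVP in the gas phase, 18.3 kcal/mol, is larger than that of partner B, 8.8 kcal/mol. The 18.3 kcal/mol of electronic energy to distort partner A, the 8.8 kcal/mol of electronic energy to distort partner B and the electronic interaction energy of -17.1 kcal/mol between them add up to the barrier of 10.0 kcal/mol in electronic energy above the separated molecules at B3LYP-D3(BJ)/def2-SVP in the gas phase. The barrier itself comes out as a barrier of 15.5 kcal/mol at ωB97M-V/def2-TZVP//B3LYP-D3(BJ)/def2-SVP in the gas phase, in electronic energy with zero-point energy, above the separated molecules. The blind forecast of 12.0 kcal/mol for the barrier in electronic energy with zero-point energy above the separated molecules at ωB97M-V/def2-TZVP//B3LYP-D3(BJ)/def2-SVP in the gas phase lies 3.5 kcal/mol under the calculated value.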